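At the transition state of this step, where does the proton stand? We write the step on the board: `CC(C)(c1ccc(CO)c(O[C@@H]2O[C@H](CO)[C@@H](O)[C@H](O)[C@H]2O)c1)[OH:5].CC(C)[C:2](=O)[n+:7]1ccc(N2CCCC2)cc1.CC(C)C(=O)[O-:1]>>CC(C)[C:2](=O)[O:5]C(C)(C)c1ccc(CO)c(O[C@@H]2O[C@H](CO)[C@@H](O)[C@H](O)[C@H]2O)c1.CC(C)C(=O)[OH:1].c1c[n:7]ccc1N1CCCC1`. The step is an acyl transfer from an acyl pyridinium ion to an alcohol, with a carboxylate taking the proton.

Let us read the left side. O5 carries H5 and sits on a carbon that also bears two methyl groups and an aryl ring. That ring has a hydroxymethyl group and, through an oxygen, a six-membered ring with its own hydroxyl groups. C2 is the carbonyl carbon of the isobutyryl group, bonded to an isopropyl group and to N7. N7 carries the formal positive charge of a pyridinium ring, and a pyrrolidine ring sits on the ring carbon opposite N7. O1 is an oxygen of the isobutyrate, which carries a formal negative charge.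

Comparing the two sides, O5-C2 forms and H5-O1 forms; C2-N7 breaks and O5-H5 breaks. So we have questions for the transition state. How close do O5 and C2 stand there? How long is C2-N7? Does H5 stand nearer O5 or nearer O1?

Take the reactant picture for reference. The optimised reactant has C2-N7 of length 1.46 Å at the reactant end and O5-H5 at 0.99 Å at the path's reactant end. The saddle point shows lengths of 1.69 Å for O5-C2 and 1.23 Å for H5-O1 and 1.60 Å for C2-N7 and 1.20 Å for O5-H5. In the product we find O5-C2 measuring 1.36 Å at the product end of the path and H5-O1 at 0.98 Å at the end of the path.

The bond orders are of Wiberg's kind, from GFN2-xTB. How is H5 shared between O5 and O1? The transition state has an O5-H5 bond order of 0.42 at the saddle point and an H5-O1 bond order of 0.41. And around C2? Here we read an O5-C2 bond order of 0.56 and a C2-N7 bond order of 0.71.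

That leaves the energy: how large is the barrier, and where does the step come out? A neural network potential named OrbMol v2 gave energies and coordinates. The potential was fitted to ωB97M-V with def2-TZVPD. A small network taught on like steps at the potential's target DFT level corrected each electronic energy. The scale is gas-phase electronic energy, from the minimum at the start of the path; in that minimum the molecules lie together as a single complex. The calculation returns a barrier that comes to 18.5 kcal/mol. The step as drawn comes with a -5.4 kcal/mol reaction energy, from one end of the path to the other, where the products stay together as one complex. Just one starting arrangement and conformer of the partners was followed. The electronic energies hold no zero-point energy, and a hydrogen moves in this step. A hydrogen bond that is not drawn joins a hydroxyl hydrogen that stays on its atom to O1 at all three points. The path ends with the pyridine off the carbon, and a shallow adduct in between cannot be ruled out at the reference level.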